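Start with what sits on the reacting atoms in `N#CC[N:4]=[N+:3]=[N-:8].c1ccc([C:2]#[CH:9])nc1>>N#CC[n:4]1[n:3][n:8][cH:9][c:2]1-c1ccccn1`. On the azide, N4 carries a methylene carbon, and that carbon carries the cyano group, so the cyano group stands one atom away from N4. N3 is the middle nitrogen, drawn with the positive formal charge. N8 is the terminal nitrogen, drawn with the negative formal charge, and it bears no substituent. On the alkyne, C2 is bonded directly to a pyridine ring, through the ring carbon next to the ring nitrogen. C9 is the terminal alkyne carbon and bears one hydrogen. So each partner has two distinct ends as drawn: N4 with its substituent and bare N8 on the azide, C2 with its ring and C9 with its hydrogen on the alkyne.

The step drawn here, read from left to right, is a 1,3-dipolar cycloaddition of an azide to an alkyne.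

Now the bonds, reading the labels across the arrow. N4-C2 forms and N8-C9 forms, so two new bonds tie the azide to the alkyne. The pairing is worth writing down: the substituted azide end goes to the substituted alkyne carbon, and the bare azide end goes to the carbon with the hydrogen. No bond is marked as breaking; all the atoms stay connected as they were. C2-C9, a triple bond in the alkyne, is a ring bond in the product. N3-N8, drawn as a double bond in the azide, is a ring bond there as well.

The product `N#CC[n:4]1[n:3][n:8][cH:9][c:2]1-c1ccccn1` is a triazole, a five-membered ring of three nitrogens and two carbons, and it is drawn with no formal charges. Walking round that ring by labels gives N4, N3, N8, C9, C2, and back to N4. N4 still carries the methylene carbon with its cyano group, and C2 still carries the pyridine ring, so these two groups now sit on neighbouring ring atoms. C9 keeps its hydrogen, and N8 stays bare.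

Counted from the complex of the two partners, the energies are electronic, at B3LYP-D3(BJ)/def2-SVP in the gas phase; how far a bond has come is measured by the share made of its change in Wiberg bond order from end to end of the path. 20.5 kcal/mol up to the saddle point, -68.6 kcal/mol from end to end of the path. The saddle point in numbers: N4-C2 2.21 Å (bond order 0.25) and N8-C9 2.17 Å (bond order 0.30). The 145 steps of its class, computed alike, have a median of 22% for how far the two forming bonds have come at the saddle point, and eight of ten lie between 21% and 24%; here it is 21% on the mean: this step lies at the lower edge of that span, within a point of its end. Halved at the median of their reaction energies, -66.6 kcal/mol, these steps show a median of 21% at the saddle points of the more downhill half and of 22% in the other half: within a point of each other: in this class the two halves do not part; this step is of the more downhill half. Three classes computed alike, in the order of their median reaction energies, each with that median and with the median of how far the bonds have come at its saddle points: this step's own class, 145 steps: -66.6 kcal/mol, 22%; 90 steps of the kind a [3,3]-sigmatropic rearrangement of an allylic imidate to an amide (the Overman type): -19.1 kcal/mol, 45%; 508 steps of the kind a [1,5]-sigmatropic hydrogen shift: -3.4 kcal/mol, 49%. A next step of this step's class has 2 points to allow for around the class's median: eight of ten or more of its steps keep within that.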